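The bonds that have to break in `CC(=O)[C@]1(C)C[C@@H:4]2[CH:3]=[CH:5][C@H:8]1[N:1]=[N:2]2>>CC(=O)[C@]1(C)C[CH:4]=[CH:3][CH:5]=[CH:8]1.[N:2]#[N:1]` are C4-N2 and N1-C8, and the drawing shows no bond forming between atoms that are unconnected at the start. As drawn, from left to right, this step is a retro-Diels-Alder loss of dinitrogen from the bridged adduct of an azine and an alkene or allene. In the reactant `CC(=O)[C@]1(C)C[C@@H:4]2[CH:3]=[CH:5][C@H:8]1[N:1]=[N:2]2`, C4 and C8 are the two bridgeheads of a bicyclic skeleton. Three bridges of two atoms each join them: N2 and N1, which carry the nitrogen-nitrogen double bond; C3 and C5, which carry the carbon-carbon double bond; and a saturated pair made of a methylene group on C4 and a quaternary carbon on C8. That quaternary carbon bears a methyl group and an acetyl group. Neither group stands on an atom of the bonds that break. Any two of the bridges, with C4 and C8, close a six-membered ring. Once C4-N2 and N1-C8 are gone, the nitrogen pair leaves as `[N:2]#[N:1]`, with N2-N1 rising to a triple bond. The six ring carbons that stay behind make up the ring of `CC(=O)[C@@]1(C)[CH:8]=[CH:5][CH:3]=[CH:4]C1`: C4-C3 and C8-C5 rise to double bonds, and C5-C3 drops to a single bond.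

The drawing leaves three matters open: the place of the transition state, the height of the barrier and the sequence of the two cleavages. Answers to these come from the calculation. The level is B3LYP-D3(BJ)/def2-SVP in the gas phase, the energies are given in electronic energy and a barrier is counted from the minimum at the reactant end of the path, unless something else is named. Charges are IAO charges and bond orders are Wiberg bond orders in the IAO basis.

Where on the path does the transition state lie? The transition state comes at 25% of the stretch of the path in which the bonds change. The atoms to look at are the four ends of the breaking bonds, C4, N2, N1 and C8. In the calculation, 25% into the stretch of the path in which the bonds change, the electronic energy at B3LYP-D3(BJ)/def2-SVP in the gas phase stands at 6.4 kcal/mol above the minimum at the reactant end of the path; C4-N2 is 1.81 Å long (bond order 0.60), N1-C8 is 1.83 Å long (0.59).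

How high is the barrier of the step? The calculation gives a barrier of 6.4 kcal/mol at B3LYP-D3(BJ)/def2-SVP in the gas phase, in electronic energy, above the minimum at the reactant end of the path. Beside it stands a barrier of 9.8 kcal/mol at ωB97M-V/def2-TZVP//B3LYP-D3(BJ)/def2-SVP in the gas phase, in electronic energy, above the minimum at the reactant end of the path.

How far have the bond changes come at the transition state? Judged by how far the bond changes have come at the transition state, 36% on average (under 40% early, over 60% late), the transition state is early; the per cent of the stretch says where it lies on the way, which is another measure. Which of the two breaking bonds, C4-N2 or N1-C8, has come further at the transition state? N1-C8 and C4-N2 are about equally far along at the transition state. Do they change together or one after the other along the path? Along the path N1-C8 and C4-N2 change together. Bond by bond, C4-N2 reaches half of its change at 34% of the stretch of the path in which the bonds change, and N1-C8 reaches half of its change at 33% of that stretch. Along the path the bonds change in one stage.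

Now C4-N2 and N1-C8 are the bonds to look at again. 73% into the stretch of the path in which the bonds change, the electronic energy at B3LYP-D3(BJ)/def2-SVP in the gas phase stands at 15.6 kcal/mol below the minimum at the reactant end of the path; C4-N2 is 2.32 Å long (bond order 0.11), N1-C8 is 2.30 Å long (0.11). At 73% of that stretch the path is not yet at its end: the energy there lies 22.5 kcal/mol above the minimum at the product end of the path. Over the whole step the calculation finds a reaction energy of -38.1 kcal/mol at B3LYP-D3(BJ)/def2-SVP in the gas phase, in electronic energy, between the minima at the two ends of the path.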